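`C=CC[N+:7](=[CH2:4])[O-:2].C1CC1[CH:5]=[CH2:3]>>C=CC[N:7]1[CH2:4][C@H:5](C2CC2)[CH2:3][O:2]1`

`C=CC[N+:7](=[CH2:4])[O-:2].COC(=O)O[CH:5]=[CH2:3]>>C=CC[N:7]1[CH2:4][C@@H:5](OC(=O)OC)[CH2:3][O:2]1`

Each of the two reactions drawn here, read from left to right, is a 1,3-dipolar cycloaddition of a nitrone to an alkene.

The single change between the two structures is the group on C5 of the alkene: a cyclopropyl ring in the cyclopropyl member, joined through one ring carbon, and a methoxycarbonyloxy group in the methoxycarbonyloxy member, joined through an oxygen atom that leads on to a carbonyl carbon bearing a methoxy group. In each member the other alkene carbon, C3, is a bare methylene end. The nitrone is the same molecule in both reactions: N7 carries a formal positive charge and an allyl group, is double-bonded to the methylene carbon C4, and holds O2, which carries a formal negative charge. The double bond of the allyl group is drawn unchanged throughout. In both members two bonds form, C4-C5 and O2-C3, and no bond is drawn as breaking. C4-N7 drops to a single bond, and C5-C3 drops to a single bond. The changed group stands directly on a reacting atom, C5, one end of the new C4-C5 bond. Each product is an isoxazolidine, a ring of five atoms running N7, C4, C5, C3, O2, with the formal charges gone, the allyl group on N7 and the varied group on C5.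

Both kinds of energy are computed on one set of geometries, optimised at B3LYP-D3(BJ)/def2-SVP, with the harmonic frequencies from there; the zero of both barriers is the separated molecules; all barriers here come from one level, B3LYP-D3(BJ)/def2-SVP, in the gas phase; at 1.0 kcal/mol or less a gap counts as too close to call; zero-point-corrected means that the zero-point energy of the harmonic vibrations is added to the electronic energy.

In electronic energy one finds a barrier of 9.1 kcal/mol for the cyclopropyl member and of 5.1 kcal/mol for the methoxycarbonyloxy member; between the two lies a gap of 4.0 kcal/mol, the methoxycarbonyloxy member being the lower.

In the zero-point-corrected energy the barrier is 10.7 kcal/mol for the cyclopropyl member and 6.8 kcal/mol for the methoxycarbonyloxy member: the methoxycarbonyloxy member has the lower barrier, by 3.9 kcal/mol.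

Between electronic energy and the zero-point-corrected energy the two barriers move by +1.6 kcal/mol (the cyclopropyl member) and +1.7 kcal/mol (the methoxycarbonyloxy member): the gap (the methoxycarbonyloxy member's barrier less the cyclopropyl member's) goes from -4.0 kcal/mol to -3.9 kcal/mol and so moves by 0.1 kcal/mol.

With 161 pairs of 208 reactions of this class counted, a gap moves by 0.2 kcal/mol in the median where a barrier moves by 1.6 kcal/mol (sizes alone), and by 0.4 kcal/mol or less in eight pairs of ten; where the gap is called in electronic energy, in 97 pairs, the order holds in the zero-point-corrected energy in 88, turns in none and is too close to call in 9; this pair is among those counted.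

As for a further pair of this class, the gap in the zero-point-corrected energy is usually found within 0.4 kcal/mol of the gap in electronic energy; against a gap's 0.2 kcal/mol, a barrier's own median move is 1.6 kcal/mol: twice as much or more; the 0.4 kcal/mol comes from the spread of the gaps' moves and says nothing of the error of the harmonic treatment.

Worked on this pair: a move of 0.1 kcal/mol, within the allowance of 0.4 kcal/mol; and the order stands: the lower barrier is the methoxycarbonyloxy member's in electronic energy and in the zero-point-corrected energy.

How often such an estimate holds was counted on some computed cases of the class; for further cases it may hold less often.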